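How high is the barrier of this step, and what does each quoted number count?

In `CC(C)/[CH:6]=[S+:4]/[O-:2].c1coc([CH:5]=[CH2:8])c1>>CC(C)[C@@H:6]1[S:4][O:2][C@H:5](c2ccco2)[CH2:8]1`, C6 carries an isopropyl group and a hydrogen and is doubly bonded to S4, which bears O2, with a formal positive charge on S4 and a formal negative charge on O2. On the other partner, C5 carries a furan ring and C8 is the methylene end of the vinyl group. As drawn, from left to right, this step is a 1,3-dipolar cycloaddition of a sulfine (a thiocarbonyl oxide) to an alkene. Two bonds form, C6-C8 and O2-C5, and the product ring holds C6, S4, O2, C5 and C8. C6-S4 drops to a single bond and C8-C5 drops to a single bond. The transition state is endo, and its reacting atoms form a five-membered ring.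

How high does the saddle point stand above the two separated molecules? What happens to that number from one kind of energy to the next? And what does it become when the count starts at the complex of the two partners?

Throughout, unless something else is named, an energy here is an electronic energy at ωB97M-V/def2-TZVP on geometries from B3LYP-D3(BJ)/def2-SVP in the gas phase, and a barrier is counted from the separated molecules. On that footing the calculation gives a barrier in electronic energy above the separated molecules at ωB97M-V/def2-TZVP//B3LYP-D3(BJ)/def2-SVP in the gas phase that comes to 13.9 kcal/mol. The vibrations enter next, with a barrier in electronic energy with zero-point energy above the separated molecules at ωB97M-V/def2-TZVP//B3LYP-D3(BJ)/def2-SVP in the gas phase that comes to 15.3 kcal/mol. Next comes a barrier in enthalpy above the separated molecules at ωB97M-V/def2-TZVP//B3LYP-D3(BJ)/def2-SVP in the gas phase that comes to 14.7 kcal/mol. The saddle point then shows a barrier in free energy (harmonic, 1 atm) above the separated molecules at ωB97M-V/def2-TZVP//B3LYP-D3(BJ)/def2-SVP in the gas phase that comes to 28.6 kcal/mol.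

The treatment of low modes after Grimme gives each vibration an entropy between that of a harmonic oscillator and that of a free rotor, the closer to the rotor the softer the vibration, while zero-point energy and enthalpy stay harmonic. Treated in this way, the saddle point has a barrier in free energy (low modes after Grimme, 1 atm) above the separated molecules at ωB97M-V/def2-TZVP//B3LYP-D3(BJ)/def2-SVP in the gas phase that comes to 29.4 kcal/mol.

What happens with the other standard state? Here the calculation reports a barrier in free energy (harmonic, 1 M) above the separated molecules at ωB97M-V/def2-TZVP//B3LYP-D3(BJ)/def2-SVP in the gas phase that comes to 26.7 kcal/mol. Its counterpart is a barrier in free energy (low modes after Grimme, 1 M) above the separated molecules at ωB97M-V/def2-TZVP//B3LYP-D3(BJ)/def2-SVP in the gas phase that comes to 27.5 kcal/mol.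

Each of these numbers starts from the separated molecules. Where else can the count start? The two partners also form a complex, a minimum of its own at the reactant end of the path. That minimum is the zero of a barrier in electronic energy above the complex of the two partners at ωB97M-V/def2-TZVP//B3LYP-D3(BJ)/def2-SVP in the gas phase that comes to 16.5 kcal/mol. It is likewise the zero of a barrier in free energy (harmonic, 1 M) above the complex of the two partners at ωB97M-V/def2-TZVP//B3LYP-D3(BJ)/def2-SVP in the gas phase that comes to 20.0 kcal/mol.

How far apart do the two zeros lie? Counted from the complex of the two partners the barrier in electronic energy at B3LYP-D3(BJ)/def2-SVP in the gas phase is 5.7 kcal/mol higher than counted from the separated molecules. Keep basis-set superposition in mind: with a double-zeta basis, partners that sit close use each other's basis functions, so the complex and the saddle point both come out a few kcal/mol too low relative to the separated molecules.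

Where does the step lead? The step carries a -28.5 kcal/mol reaction energy in electronic energy between the minima at the two ends of the path at ωB97M-V/def2-TZVP//B3LYP-D3(BJ)/def2-SVP in the gas phase. The path shows a -32.6 kcal/mol reaction energy in electronic energy between the minima at the two ends of the path at B3LYP-D3(BJ)/def2-SVP in the gas phase.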